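`[Au+:5]<-1(<-[C:2]2N(C(=C(C)N2C)C)C)<-[C:3](C)#[C:4]1c1c([NH2:1])cc(cc1N)CSc1nnc(s1)-c1ccc(cc1)[N+]([O-])=O`

The organic partner is an aryl alkyne, held side-on on Au5 through C3-C4, with a methyl on C3 and the aryl ring on C4. Here is the step: `[Au+:5]<-1(<-[C:2]2N(C(=C(C)N2C)C)C)<-[C:3](C)#[C:4]1c1c([NH2:1])cc(cc1N)CSc1nnc(s1)-c1ccc(cc1)[N+]([O-])=O>>[Au:5]([C:4]1=[C:3]([NH2+:1]c2c1c(cc(c2)CSc1nnc(s1)-c1ccc([N+](=O)[O-])cc1)N)C)<-[C:2]1N(C(=C(C)N1C)C)C`. The ligands of Au5 at the start include a tetramethyl imidazolylidene carbene. The aryl ring carries amino groups ortho to the alkyne on both sides, and N1 is among them. Your question: what does it cost N1 to reach C3? The step is the attack of an ortho heteroatom on an aryl alkyne bound to gold. As the drawing has it, C3-N1 forms while Au5-C3 breaks. This is a single step of the cycle, from a complex treated as already formed. At the end, N1 is an ammonium nitrogen in a new ring fused to the aryl ring, with C3 and C4 in that ring and Au5 on C4. The origin of both energies and geometries is the neural network potential OrbMol v2. A methylene para to the alkyne leads through sulfur to a thiadiazole and a nitrophenyl group.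

The forecaster was given the structures, the type of step, the method and a remark on the start, and no number. The forecaster read the carbene opposite the alkyne as a strong donor that left Au5 soft and only moderately electrophilic, with the alkyne activated but not extremely. The ortho amino groups made the ring electron rich and were thought to keep positive character off C4 (probably a mistake, since such a ring stabilises positive charge there), and gold was taken to slip towards C4, leaving C3, with only its methyl, as the electrophilic end in the forecaster's picture. It reasoned that reaching across a nearly linear alkyne in an endo closure was strained and pulled the lone pair of N1 partly out of conjugation with the ring, though the bend already imposed by coordination helped, and it expected a moderate barrier. It judged that the remote thioether, thiadiazole and nitroaryl arm carried only minor electrostatic weight. The forecaster set the strong bond from Au5 to C4 in the vinyl gold against an ammonium left without a base in the gas phase, its charge mistakenly thought to be partly spread by the other amino group and the ring (the saturated N1 is conjugated with neither), and expected moderate exothermicity. The saddle point was placed fairly early to middling, with gold sliding towards C4 as Au5 and C3 drew apart.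

Now the calculation. OrbMol v2 approximates ωB97M-V/def2-TZVPD, and a small network taught at this level on similar steps corrected the electronic energies. The complex is a cation with one charge, treated without a counterion. The zero is the first minimum, in gas-phase electronic energy. The path runs over a saddle point 18.0 kcal/mol above the start. The barrier belongs to a single initial conformer. On the barrier the forecaster said 13.0 kcal/mol, which is 5.0 kcal/mol too low. The second minimum sits 2.2 kcal/mol below the first. The same profile holds a return barrier of 20.2 kcal/mol. Zero-point energy is left out of the electronic energies. The guess for end minus start, -12.0 kcal/mol, ended up 9.8 kcal/mol too low.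

Turn next to the alkyne and the metal. C4-C3 runs from 1.23 Å through 1.26 Å at the saddle point to 1.34 Å. At the saddle point the angle Au5-C4-C3 comes to 104°; it is 71° at the start and 125° at the end. At the start Au5-C4 is 2.30 Å, at the saddle point 2.10 Å, at the end 2.06 Å. Au5-C2 comes to 2.04 Å at the saddle, against 2.03 Å at the start and 2.05 Å at the end. The angle C2-Au5-C4 passes from 174° at the transition state to 177° at the end. Last come the bonds you asked about. C3-N1 moves from 2.26 Å at the saddle point to 1.52 Å at the end. The guess of 2.05 Å for C3-N1 at the transition state lay 0.21 Å too short. Au5-C3 is 2.24 Å at the start, 2.70 Å at the saddle and 3.03 Å at the end. The guess for Au5-C3 in the transition state, 2.60 Å, came out 0.10 Å too short.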